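`CC(=O)/[CH:5]=[CH:7]/[CH:3]=[CH2:2].FC(F)C[CH:4]=[O:1]`

The question is how high the barrier of this step is and on what that number depends. On the first molecule the acetyl group sits on C5, at one end of a chain of four carbons, and the far end, C2, is a methylene end. C5-C7 and C3-C2 are the double bonds of that chain. On the second molecule the carbonyl carbon C4 carries a chain that ends in two fluorines, and O1 is its carbonyl oxygen. The reaction as drawn is `CC(=O)/[CH:5]=[CH:7]/[CH:3]=[CH2:2].FC(F)C[CH:4]=[O:1]>>CC(=O)[C@@H:5]1[CH:7]=[CH:3][CH2:2][C@H:4](CC(F)F)[O:1]1`.

As drawn, from left to right, this step is a hetero-Diels-Alder reaction of a diene with a heterodienophile.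

The new bonds are C2-C4 and C5-O1. C3-C7 rises to a double bond, while C2-C3 and C7-C5 drop to single bonds. C4-O1 drops to a single bond as well. The product ring holds six atoms: O1, C5, C7, C3, C2 and C4.

The forecaster reasoned that both partners were electron-poor. It reasoned that they were matched in the wrong sense. The frontier orbital gap should then stay wide, and the barrier should exceed that of an ordinary all-carbon cycloaddition of a donor diene. The forecaster reasoned that the step would trade two pi bonds for two new single bonds. That trade should pay less than in an all-carbon case because the strong carbonyl pi bond would be sacrificed and the enone conjugation would be lost.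

Now the energies. For all that comes next, unless the sentence names something else, read every energy as electronic energy at ωB97M-V/def2-TZVP on geometries from B3LYP-D3(BJ)/def2-SVP in the gas phase and every barrier as measured from the separated molecules. The calculation finds a barrier of 24.5 kcal/mol above the separated molecules, in electronic energy at ωB97M-V/def2-TZVP//B3LYP-D3(BJ)/def2-SVP in the gas phase. The blind forecast of 27.0 kcal/mol for the barrier in electronic energy above the separated molecules at ωB97M-V/def2-TZVP//B3LYP-D3(BJ)/def2-SVP in the gas phase turned out 2.5 kcal/mol too high.

The second starting point is the minimum at the reactant end of the path, where the two partners lie in one complex. From it the climb comes out as a barrier of 27.8 kcal/mol above the complex of the two partners, in electronic energy at ωB97M-V/def2-TZVP//B3LYP-D3(BJ)/def2-SVP in the gas phase. The structures were optimised at a level of their own, and the two zeros can be compared there too. Counted from the complex of the two partners the barrier in electronic energy at B3LYP-D3(BJ)/def2-SVP in the gas phase is 5.8 kcal/mol higher than counted from the separated molecules. One caution: in a basis of this size each partner borrows the other's basis functions once the two are close, which lowers the complex and the transition state by a few kcal/mol against the separated molecules (basis-set superposition).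

The next question is the level of theory. One set of structures, the saddle point and the minima on both sides as optimised at B3LYP-D3(BJ)/def2-SVP, gives a barrier in electronic energy above the separated molecules in the gas phase of 18.3 kcal/mol at B3LYP-D3(BJ)/def2-SVP, 26.4 kcal/mol at B3LYP/6-31G(d), 20.5 kcal/mol at PBE0-D3(BJ)/def2-TZVP, 24.3 kcal/mol at ωB97X-D/6-311+G(d,p) and 24.5 kcal/mol at ωB97M-V/def2-TZVP. Each of these values can then be read against the level of the geometries. Taking the older basis set, from B3LYP-D3(BJ)/def2-SVP to B3LYP/6-31G(d)//B3LYP-D3(BJ)/def2-SVP the barrier, counted from the separated molecules, rises by 8.1 kcal/mol (this shift includes the effect of dropping the dispersion correction); both barriers are in electronic energy in the gas phase. Next, from B3LYP-D3(BJ)/def2-SVP to PBE0-D3(BJ)/def2-TZVP//B3LYP-D3(BJ)/def2-SVP the barrier, counted from the separated molecules, rises by 2.2 kcal/mol; both barriers are in electronic energy in the gas phase. The remaining pair runs like this: from B3LYP-D3(BJ)/def2-SVP to ωB97X-D/6-311+G(d,p)//B3LYP-D3(BJ)/def2-SVP the barrier, counted from the separated molecules, rises by 6.0 kcal/mol; both barriers are in electronic energy in the gas phase.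

What remains is where the step leads. The step has a reaction energy that comes to -26.7 kcal/mol between the separate, relaxed molecules of the two sides, in electronic energy at ωB97M-V/def2-TZVP//B3LYP-D3(BJ)/def2-SVP in the gas phase. The blind forecast of -13.0 kcal/mol for the reaction energy in electronic energy between the separate, relaxed molecules of the two sides at ωB97M-V/def2-TZVP//B3LYP-D3(BJ)/def2-SVP in the gas phase turned out 13.7 kcal/mol too high. The path has a reaction energy that comes to -19.9 kcal/mol between the minima at the two ends of the path, in electronic energy at ωB97M-V/def2-TZVP//B3LYP-D3(BJ)/def2-SVP in the gas phase. The geometry optimisation yields a reaction energy that comes to -16.8 kcal/mol between the minima at the two ends of the path, in electronic energy at B3LYP-D3(BJ)/def2-SVP in the gas phase.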